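Bonds to make in `COC(=O)[c:3]1c(=O)o[cH:4][cH:9][cH:6]1.C[C:1](CO)=[CH2:8]>>COC(=O)[C@@:3]12C(=O)O[C@@H:4]([CH:9]=[CH:6]1)[C@:1](C)(CO)[CH2:8]2`: C3-C8 and C4-C1, with no pair of atoms coming apart anywhere.

As drawn, from left to right, this step is a Diels-Alder reaction of a 2-pyrone with an alkene.

Note to self, left side. The ring molecule is a six-membered lactone: from the lactone carbonyl carbon the ring runs through C3, C6, C9 and C4 to the ring oxygen, which closes back onto that carbonyl carbon. Drawn with localised bonds, C3-C6 and C9-C4 are double and C6-C9 is single. C3 carries a methyl ester group and no hydrogen. C4 carries one hydrogen and is bonded to the ring oxygen. The other molecule is a small alkene with an alcohol group: C8 is a terminal methylene, and C1 carries a methyl group and a hydroxymethyl group, again with no hydrogen.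

Pairing of the ends: the methylene carbon C8 bonds to the ester-bearing C3, and C1 bonds to C4, the ring carbon next to the oxygen.

Rebonding: C3-C6 drops to a single bond. C9-C4 drops to a single bond. C8-C1 drops to a single bond. C6-C9 rises to a double bond.

Right side: one bridged bicyclic molecule with C3 and C4 as bridgeheads. Three two-atom bridges join them: C6 and C9; the lactone carbonyl carbon and the ring oxygen; C8 and C1. C8 is now a methylene between C3 and C1. The drawing gives C3, C4 and C1 a defined configuration.

Electronic energies in the gas phase are used throughout; each reaction energy is taken between the separate, relaxed molecules of the two sides; the geometries come from B3LYP-D3(BJ)/def2-SVP and stay the same at both levels.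

For this step the calculation gives a reaction energy of -27.9 kcal/mol at M06-2X/def2-TZVP and of -32.3 kcal/mol at ωB97M-V/def2-TZVP, a shift of -4.4 kcal/mol.

For this class (317 counted steps), the same change of level shifts the reaction energy by -4.1 kcal/mol in the median, by -4.7 kcal/mol to -3.5 kcal/mol in eight of ten; among those counted, this step lies inside that span.

Given a further step of the class, the estimate of the reaction energy at ωB97M-V/def2-TZVP is the value at M06-2X/def2-TZVP less 4.1 kcal/mol, allowing 0.6 kcal/mol (how far that span reaches from its median); the margin is on the shift between the two levels alone, not on how accurate either level is.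

This step by the rule: -27.9 kcal/mol less 4.1 kcal/mol comes to -32.0 kcal/mol; the value computed at ωB97M-V/def2-TZVP is -32.3 kcal/mol; the two values lie 0.3 kcal/mol apart, inside the margin.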